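Which bonds form and which break in `C[C:10]1=[CH:5][CH:1]=[C:6](C2CC2)[CH2:13][CH2:8]1.Cl[C:12]#[CH:7]>>C[c:10]1[cH:5][cH:1][c:6](C2CC2)[cH:13][cH:8]1.Cl[CH:12]=[CH2:7]`, and what barrier does the step have? As drawn, from left to right, this step is a transfer of two hydrogens from a cyclohexadiene to an alkyne, drawn as one step. H13-C7 and H8-C12 form, while H13-C13 and C8-H8 break. The cyclohexadiene `C[C:10]1=[CH:5][CH:1]=[C:6](C2CC2)[CH2:13][CH2:8]1` is a six-membered carbon ring with double bonds between C10 and C5 and between C1 and C6. C13 and C8 are its two neighbouring ring methylene carbons: H13 stands on C13 and H8 on C8. C13 is bonded to C6, which bears a cyclopropyl group, and C8 is bonded to C10, which bears a methyl group. The alkyne `[CH:7]#[C:12]Cl` has a triple bond between C7 and C12; C12 bears chlorine and C7 bears one hydrogen. In `C[c:10]1[cH:5][cH:1][c:6](C2CC2)[cH:13][cH:8]1` the ring is a benzene ring, with C13 and C8 each bearing one hydrogen. In `[CH2:7]=[CH:12]Cl` a double bond joins C7 and C12, C12 bears chlorine and the former H8, and C7 bears two hydrogens, one of them the former H13. On geometries from B3LYP-D3(BJ)/def2-SVP throughout: electronic energies in the gas phase, with barriers from the separated molecules. At B3LYP/def2-SVP this step's barrier is 27.2 kcal/mol, at B3LYP-D3(BJ)/def2-SVP 20.8 kcal/mol: a move by -6.4 kcal/mol. For that change the class's median is -5.3 kcal/mol over 46 steps computed alike; eight of ten lie between -6.9 kcal/mol and -4.4 kcal/mol; this step lies inside that span. On a next step computed alike the B3LYP/def2-SVP barrier and the class's median together estimate the barrier that B3LYP-D3(BJ)/def2-SVP would give, allowance 1.6 kcal/mol: no fewer than eight of ten counted steps lay within the allowance. This step's own barriers, 27.2 kcal/mol at B3LYP/def2-SVP and 20.8 kcal/mol at B3LYP-D3(BJ)/def2-SVP, differ by 6.4 kcal/mol; with the median added the sum reads 21.9 kcal/mol and misses by 1.1 kcal/mol: within the allowance. This step belongs to the 46 steps counted. With the geometries unchanged, a better level, ωB97M-V/def2-TZVP, gives this step a barrier of 31.9 kcal/mol.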